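`Br[C:9]#[N+:1][O-:3].CO[C:5]1=[CH:2]CCCC1=O`

Five atoms carry the whole change: C9, N1 and O3 of `[O-][N+]#CBr`, and C2 and C5 of `COC1=CCCCC1=O`. At the saddle point these reacting atoms form a ring of five.

What is joined to what at the start? In `Br[C:9]#[N+:1][O-:3]` the bromine sits on C9, C9 is tied to N1 by a triple bond, and N1 bears the formal positive charge next to the negative O3. In `CO[C:5]1=[CH:2]CCCC1=O` C5 carries the methoxy group and stands next to the ketone carbon, while C2 carries one hydrogen.

Which bonds must change to reach `CO[C@@:5]12C(=O)CCC[C@@H:2]1[C:9](Br)=[N:1][O:3]2`? C9-C2 forms and O3-C5 forms. C9-N1 drops to a double bond. C2-C5 drops to a single bond. The drawn product holds a new five-membered ring fused to the six-membered carbon ring, and the formal charges are gone.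

How high is the barrier of this step, and where were the structures found? One convention comes before any number: the level is B3LYP-D3(BJ)/def2-SVP in the gas phase and the energies are given in electronic energy, unless something else is named; a barrier is counted from the separated molecules. The saddle point and the minima on both sides were optimised there, and every other level is a single point on those structures. For the level of the optimisation itself the calculation finds a 0.4 kcal/mol barrier in electronic energy above the separated molecules at B3LYP-D3(BJ)/def2-SVP in the gas phase. The other side of the step lies at a -49.8 kcal/mol reaction energy in electronic energy between the separate, relaxed molecules of the two sides at B3LYP-D3(BJ)/def2-SVP in the gas phase.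

What does the next level say of the same step? The result is a 7.8 kcal/mol barrier in electronic energy above the separated molecules at B3LYP/6-31G(d)//B3LYP-D3(BJ)/def2-SVP in the gas phase. Set against the starting level, in electronic energy in the gas phase, the change from B3LYP-D3(BJ)/def2-SVP to B3LYP/6-31G(d)//B3LYP-D3(BJ)/def2-SVP raises the barrier, counted from the separated molecules, by 7.4 kcal/mol. The companion value is a -46.3 kcal/mol reaction energy in electronic energy between the separate, relaxed molecules of the two sides at B3LYP/6-31G(d)//B3LYP-D3(BJ)/def2-SVP in the gas phase.

And the third level? Here the computed value is a 5.4 kcal/mol barrier in electronic energy above the separated molecules at PBE0-D3(BJ)/def2-TZVP//B3LYP-D3(BJ)/def2-SVP in the gas phase, with a -52.6 kcal/mol reaction energy in electronic energy between the separate, relaxed molecules of the two sides at PBE0-D3(BJ)/def2-TZVP//B3LYP-D3(BJ)/def2-SVP in the gas phase. As for the distance from the starting level, in electronic energy in the gas phase, the change from B3LYP-D3(BJ)/def2-SVP to PBE0-D3(BJ)/def2-TZVP//B3LYP-D3(BJ)/def2-SVP raises the barrier, counted from the separated molecules, by 5.0 kcal/mol.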